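Which bonds have to be made and which broken in `CC(C)(OC(F)(F)F)[C:6]#[CH:1].Cl[B:4](Cl)[Cl:7]>>CC(C)(OC(F)(F)F)/[C:6](=[CH:1]/[B:4](Cl)Cl)[Cl:7]`? The step drawn here, read from left to right, is a haloboration of an alkyne, boron and the halogen adding to one side over four centres. Two bonds are new on the product side, C1-B4 and C6-Cl7, and one is gone, B4-Cl7. The bond C1-C6 is a triple bond on the left and a double bond on the right.

What are the molecules? On the left you have two. One is `[CH:1]#[C:6]C(C)(C)OC(F)(F)F`, a terminal alkyne: its end carbon C1 bears a hydrogen, and its inner carbon C6 bears a tertiary carbon with two methyl groups and a trifluoromethoxy group. The other is boron trichloride, `Cl[B:4](Cl)[Cl:7]`, in which B4 holds three chlorine atoms, Cl7 among them. On the right you have one molecule, `CC(C)(OC(F)(F)F)/[C:6]([Cl:7])=[CH:1]/[B:4](Cl)Cl`, an alkenyl dichloroborane. Which carbon carries boron? The terminal one: B4 is bound to C1, the carbon with the hydrogen, and holds two chlorine atoms beside it, while Cl7 is bound to the inner carbon C6. And how is the double bond drawn? You find B4 and Cl7 cis to each other across C1-C6, and the tertiary carbon on C6 trans to B4.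

For both reaction energies the reactant side's energy is taken off the product side's: a difference between the separate, relaxed molecules of the two sides; geometries, harmonic frequencies and energies are all computed at B3LYP-D3(BJ)/def2-SVP in the gas phase; throughout this class two molecules become one. For this step the calculation gives a reaction energy of -24.4 kcal/mol in electronic energy and of -21.6 kcal/mol with zero-point energy: its correction is +2.8 kcal/mol. Zero-point energy is what vibrations hold even at absolute zero; where two molecules join, part of their translation and rotation turns into new vibrations, which add to the product side's zero-point energy. Class aside, over 22,029 computed steps in which two molecules become one, none larger than 28 non-hydrogen atoms, the correction has a median of +4.5 kcal/mol, and four in five lie between +3.4 kcal/mol and +5.6 kcal/mol; so a step of no known class is estimated by its electronic reaction energy plus 4.5 kcal/mol, with 1.1 kcal/mol as the margin. That count is mostly of cycloadditions, though, and a whole class of any kind can lie outside its margin. Counting this class alone, 62 steps give a median correction of +2.7 kcal/mol, four in five between +2.4 kcal/mol and +3.1 kcal/mol; the step told here stands inside that range. To estimate the reaction energy with zero-point energy of a further step of this class, add 2.7 kcal/mol to its electronic reaction energy and allow 0.4 kcal/mol (how far that range reaches from its median); neither margin says how accurate a reaction energy is at this level: each measures the spread of the correction. The coarser rule, worked on this step, gives -19.9 kcal/mol where the calculation has -21.6 kcal/mol: 1.7 kcal/mol apart, outside the coarser rule's margin of 1.1 kcal/mol. The class's rule on this step: -24.4 kcal/mol plus 2.7 kcal/mol gives -21.7 kcal/mol, 0.1 kcal/mol from the computed -21.6 kcal/mol, inside the class's margin of 0.4 kcal/mol; the nearer estimate is the class's.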